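All right, let us start with what is on the board. On the left we have `C=C/[CH:2]=[N+:5](/C)[O-:6]`. C2 carries a vinyl group and one hydrogen, and it is double bonded to N5. N5 bears a methyl group and O6, and the drawing puts a formal positive charge on N5 and a formal negative charge on O6. Beside it we draw `c1cc(C[C:3]#[CH:4])co1`. Here C4 is the terminal alkyne carbon with its hydrogen, and C3 is the internal one, carrying a methylene group that leads on to a furan ring.

Each molecule offers two reacting ends, C2 and O6 on one, C3 and C4 on the other, and we can pair them in two ways. We write one pairing as `C=C/[CH:2]=[N+:5](/C)[O-:6].c1cc(C[C:3]#[CH:4])co1>>C=C[C@H:2]1[N:5](C)[O:6][C:3](Cc2ccoc2)=[CH:4]1`. Here C2-C4 forms and O6-C3 forms, and we arrive at `C=C[C@@H]1C=C(Cc2ccoc2)ON1C`, with the furylmethyl group on the carbon attached to oxygen. We call this the substituted carbon at oxygen path. The other pairing is `C=C/[CH:2]=[N+:5](/C)[O-:6].c1cc(C[C:3]#[CH:4])co1>>C=C[C@@H:2]1[N:5](C)[O:6][CH:4]=[C:3]1Cc1ccoc1`. Now C2-C3 forms and O6-C4 forms, and we arrive at `C=C[C@H:2]1[C:3](Cc2ccoc2)=[CH:4][O:6][N:5]1C`, with the furylmethyl group on the carbon attached to C2. We call this the substituted carbon at carbon path. On both, C2-N5 drops to a single bond, C3-C4 drops from a triple to a double bond, and each product holds a ring of five atoms: C2, N5, O6, C3 and C4.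

What would one expect from these drawings alone? The forecaster reasoned that the methylene group would insulate the furan ring from the alkyne. It reasoned that the furan would act mostly through its size on C3. The forecaster reasoned that the molecule with C2 would supply the filled orbital and that the alkyne would supply the empty one. That empty orbital should have its larger coefficient on the terminal carbon C4. The forecaster concluded that C2 should then bond to C4, and O6 should close onto C3, but this mistakes C2 for the nucleophilic end, which in a nitrone is the oxygen. The forecaster argued that the vinyl group and the furylmethyl group would stand in each other's way if C2 had to bond to C3. With C2 on C4, the substituted carbon would face only the small oxygen end. The forecaster expected that the substituted carbon at oxygen path would have the lower barrier.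

For the energies, the level is ωB97M-V/def2-TZVP//B3LYP-D3(BJ)/def2-SVP in the gas phase, the energies are given in electronic energy and a barrier is counted from the separated molecules, unless something else is named. On the two barriers, the blind forecast that the substituted carbon at oxygen path would have the lower barrier does not hold: the barrier in electronic energy above the separated molecules at ωB97M-V/def2-TZVP//B3LYP-D3(BJ)/def2-SVP in the gas phase on the substituted carbon at carbon path, 13.3 kcal/mol, and that on the substituted carbon at oxygen path, 13.7 kcal/mol, are about the same.

Now let us walk out to each saddle point. At both of them the reacting atoms form a ring of five atoms. We begin with the pairing of C3 with O6, and the optimised structure on that path has C2-C4 at 2.20 Å and O6-C3 at 2.07 Å at the transition state of the substituted carbon at oxygen path. Then we turn to the pairing of C3 with C2, where the computed structure has C2-C3 at 2.22 Å and O6-C4 at 2.00 Å at the transition state of the substituted carbon at carbon path.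

We can lay the two barriers next to each other now. Side by side, the barrier in electronic energy above the separated molecules at ωB97M-V/def2-TZVP//B3LYP-D3(BJ)/def2-SVP in the gas phase of the substituted carbon at oxygen path and that of the substituted carbon at carbon path lie 0.4 kcal/mol apart, which counts as about the same. The substituted carbon at carbon path and the substituted carbon at oxygen path lie too close to name a winner.

That leaves the question of how the two saddle points compare in their bonds, and we need a word of convention here: by bond order is meant the Wiberg bond order in the IAO basis, at B3LYP-D3(BJ)/def2-SVP. The two paths are about the same in the mean share of their change in bond order that the two forming bonds have made and the synchronicity, all at the transition state. Taking the new bonds one against the other, O6-C4 and C2-C3 are about equally far along at the transition state of the substituted carbon at carbon path. Where do the saddle points sit on their paths? The transition state is early in both paths.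

Now we move to the right-hand side of the board, the two products. The reaction energy in electronic energy between the separate, relaxed molecules of the two sides at ωB97M-V/def2-TZVP//B3LYP-D3(BJ)/def2-SVP in the gas phase on the substituted carbon at oxygen path, -48.1 kcal/mol, is lower than that on the substituted carbon at carbon path, -46.4 kcal/mol.

One more pair of numbers remains on the board, and it concerns the barriers again. The barrier in electronic energy above the separated molecules at B3LYP-D3(BJ)/def2-SVP in the gas phase on the substituted carbon at oxygen path, 10.2 kcal/mol, is higher than that on the substituted carbon at carbon path, 9.1 kcal/mol.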